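Student: What happens, bond by bond, when these two molecules join in `CC[N+:9](=[CH2:5])[O-:8].C[C:2](C)=[CH:6]C(F)F>>CC[N:9]1[CH2:5][C@@H:6](C(F)F)[C:2](C)(C)[O:8]1`, and how high is the barrier?

Tutor: Let us start with the bonds that have to be made. C5-C6 forms, a new bond from the methylene end of the left-hand molecule to the alkene carbon C6. O8-C2 forms as well, a new bond from the oxygen to the alkene carbon C2. As for what has to give way, no atoms separate here: the double bonds pay. C5-N9 is drawn double on the left and drops to a single bond. C6-C2 is drawn double on the left and drops to a single bond as well. N9-O8 is drawn single on both sides, with a plus charge on N9 and a minus charge on O8 on the left, and neither charge on the right.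

Now the groups. N9 carries an ethyl group on both sides. C2 carries two methyl groups, and C6 carries a hydrogen and the difluoromethyl group. C2 and C6 are the two ends of the alkene; C5 and O8 are the two ends of the chain C5, N9, O8. Each end of the one meets an end of the other. The molecule on the right, `CC[N:9]1[CH2:5][C@@H:6](C(F)F)[C:2](C)(C)[O:8]1`, has a ring of five atoms: N9, C5, C6, C2 and O8. The step drawn here, read from left to right, is a 1,3-dipolar cycloaddition of a nitrone to an alkene. The calculation follows the exo transition state, with the difluoromethyl group as the group of reference.

We need a common footing for the numbers. The setting, unless another is named: electronic energy, B3LYP-D3(BJ)/def2-SVP, the gas phase, with a barrier measured from the complex of the two partners. The bond orders are of Wiberg's kind, in the IAO basis.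

Now we follow the path from the reactant end. Where does the transition state lie? The transition state is reached at 49% of the stretch of the path in which the bonds change. At that place the atoms to watch are C5, C6, O8 and C2. 49% of the way along the stretch of the path in which the bonds change, the electronic energy at B3LYP-D3(BJ)/def2-SVP in the gas phase lies 16.4 kcal/mol above the complex of the two partners; C5-C6 measures 2.22 Å (bond order 0.36), O8-C2 measures 2.15 Å (0.31).

How high is the barrier of this step? The calculation gives a 16.4 kcal/mol barrier above the complex of the two partners, in electronic energy at B3LYP-D3(BJ)/def2-SVP in the gas phase. Beside it stands an 18.6 kcal/mol barrier above the complex of the two partners, in electronic energy at ωB97M-V/def2-TZVP//B3LYP-D3(BJ)/def2-SVP in the gas phase.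

Is this transition state early or late? Early or late is judged here by the bond orders: on average the two forming bonds have come 35% of their way at the transition state (early under 40%, late over 60%), which makes it early; the place on the way, in per cent of the stretch, is a second measure. The path runs in one stage.

Now stay with C5, C6, O8 and C2, and go on along the path.

99% of the way along the stretch of the path in which the bonds change, the electronic energy at B3LYP-D3(BJ)/def2-SVP in the gas phase lies 14.0 kcal/mol below the complex of the two partners; C5-C6 measures 1.60 Å (bond order 0.94), O8-C2 measures 1.59 Å (0.83). At 99% of that stretch the path is not yet at its end: the energy there lies 8.2 kcal/mol above the minimum at the product end of the path. The step as a whole has a reaction energy that comes to -22.2 kcal/mol between the minima at the two ends of the path, in electronic energy at B3LYP-D3(BJ)/def2-SVP in the gas phase.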